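`C[C:14](/N=[CH:4]/[NH2:12])=[CH:7]/[CH3:1]>>C[C:14]1([CH:7]=[CH2:1])N=[CH:4]1.[NH3:12]` is the first reaction and `C[C@H:6]1[O:15][CH2:9][C:11]1=[O:5]>>C[C@@H:6]1[O+:5]=[C-:11]1.[O:15]=[CH2:9]` is the second reaction. Which barrier is the higher in electronic energy, that of the open-chain amidine that closes a three-membered ring and gives off ammonia or that of the four-membered cyclic ketone that contracts to a three-membered ring and gives off formaldehyde, and how much lies between the two in free energy?

The first reaction starts from a single open-chain molecule, `C[C:14](/N=[CH:4]/[NH2:12])=[CH:7]/[CH3:1]`. Its backbone is a chain of carbon and nitrogen atoms with two double bonds. At one end stands the amino group N12, bonded to the carbon C4, which bears one hydrogen and is doubly bonded to an unlabelled nitrogen; these three atoms make up a formamidine unit. The unlabelled nitrogen is singly bonded to C14, an alkene carbon that also carries a methyl group. C14 is doubly bonded to C7, which bears one hydrogen, and C7 carries the methyl group C1, of which H1 is one hydrogen. Two bonds form and two break. C14-C4 forms and N12-H1 forms; N12-C4 breaks and C1-H1 breaks. Two bonds of the carbon chain change their order in the drawing: C1-C7 rises to a double bond and C14-C7 drops to a single bond. The carbon-carbon double bond moves one place along the chain, toward the former methyl carbon. The atoms H1, C1, C7, C14, C4 and N12 form a ring of six atoms at the transition state. Around it H1 passes from C1 to N12 and C14 joins C4. At the end there are two molecules. One is `C[C:14]1([CH:7]=[CH2:1])N=[CH:4]1`, a three-membered ring of C14, C4 and the unlabelled nitrogen, in which C4 keeps its double bond to nitrogen; C14 is now a saturated ring carbon with a methyl group and the vinyl group made of C7 and C1. The other is ammonia, `[NH3:12]`, built from N12, its two original hydrogens and H1. New at the end are the small ring, the terminal alkene and a free molecule of ammonia; gone are the amino group on C4 and the methyl group on C7.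

The second reaction also starts from a single molecule, `C[C@H:6]1[O:15][CH2:9][C:11]1=[O:5]`, but a cyclic one. The ring has four members: the ether oxygen O15, the methylene carbon C9, the carbonyl carbon C11 and the stereocentre C6, which bears a methyl group and one hydrogen. O5 is the carbonyl oxygen, outside the ring and doubly bonded to C11. One bond forms and two break. C6-O5 forms; C9-C11 breaks and C6-O15 breaks. O15-C9 rises to a double bond. The fragment of O15 and C9, cut off on both sides, is formaldehyde, `[O:15]=[CH2:9]`. The atoms C6, O15, C9, C11 and O5 form a ring of five atoms at the transition state. What remains is `C[C@@H:6]1[O+:5]=[C-:11]1`, a three-membered ring of C6, O5 and C11, drawn with a double bond between O5 and C11, a positive formal charge on O5 and a negative one on C11; C11 has two neighbours and bears no hydrogen. The methyl group and the hydrogen stay on C6. Every hydrogen of the ketone stays on the carbon that bore it at the start.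

Read side by side, the drawings share several features. Each reaction takes one molecule apart into a three-membered ring and a small molecule, and each small ring contains one heteroatom and one double bond. They part in other respects. The amidine is an open chain of carbon and nitrogen, the ketone a ring with two oxygen atoms. The nitrogen ring is drawn without formal charges, the oxygen ring with two. The departure of ammonia closes a ring where there was none; the departure of formaldehyde turns a four-membered ring into a three-membered one. Ammonia takes a hydrogen from a methyl group on its way out; formaldehyde leaves with the two hydrogens that its carbon already bore. Read off the lists of changing bonds, in the first reaction a hydrogen is among the atoms whose bonds form or break, in the second reaction none is; both start from one molecule and end as more than one.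

All barriers here stand at ωB97M-V/def2-TZVP on geometries from B3LYP-D3(BJ)/def2-SVP in the gas phase; each barrier is counted from the minimum at the reactant end of the path. Temperature 298.15 K; zero-point and thermal terms from a frequency calculation at B3LYP-D3(BJ)/def2-SVP. The barrier of the first reaction, kind by kind, in kcal/mol: 84.3 (electronic energy), 80.9 (with zero-point energy), 79.8 (enthalpy), 82.4 (free energy, harmonic, 1 atm), 82.3 (free energy, low modes after Grimme, 1 M). For the second reaction, in kcal/mol: 87.5 in electronic energy, 83.1 with zero-point energy, 84.0 as an enthalpy, 82.1 as a free energy (harmonic, 1 atm), 82.1 as a free energy (low modes after Grimme, 1 M). Moving the standard state from 1 atm to 1 M leaves both free-energy barriers as they are: in each reaction one species goes in and one saddle point comes out. The low modes' treatment after Grimme moves the first reaction's barrier by about -0.1 and the second's by about +0.1 kcal/mol in the last step, apart from the standard state.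

For the amidine that gives off ammonia and the ketone that gives off formaldehyde the calculation finds that adding zero-point energy moves the second reaction's barrier by -4.4 and the first reaction's by -3.4 kcal/mol: the second reaction's step is the lower by 1.0 kcal/mol. Counting the bonds to hydrogen off the drawings gives ten in the amidine and six in the cyclic ketone, and the first reaction has ten modes above 2,500 cm-1 in the reactant and nine at the saddle point; the second has six and six; in both the first count equals the number of bonds to hydrogen atoms. In the amidine C1-H1 breaks and N12-H1 forms, and the modes above 2,500 cm-1 move the first reaction's barrier by -4.9 and the second's by 0.0 kcal/mol: the first reaction's part is the lower by 4.9 kcal/mol; all other modes together move the first's by +1.5 and the second's by -4.4 kcal/mol. Within the pair drawn at the top, the zero-point step is not the lower where a hydrogen is among the atoms whose bonds form or break: against the run of pairs of this kind, of which 78 in 100 show it. Hydrogen H1 goes from carbon C1 to nitrogen N12, and the first reaction's zero-point step, -3.4 kcal/mol, lies between the first and the last tenth of the 624 reactions from one molecule, where a hydrogen goes from carbon to nitrogen: median -3.9, first and last tenth -4.9 and -3.1 kcal/mol. The changing bonds of the cyclic ketone close a ring of five atoms, C6, O15, C9, C11 and O5, and the second reaction's zero-point step, -4.4 kcal/mol, lies at the first tenth of the 206 reactions from one molecule with no hydrogen among the atoms whose bonds form or break, whose changing bonds close a ring of five: median -2.5, first and last tenth -4.4 and -0.4 kcal/mol. Of the ring closure that gives off ammonia and the ring contraction that gives off formaldehyde, the second reaction's barrier is the higher by 3.2 kcal/mol in electronic energy; in free energy (low modes after Grimme, 1 M) no more than 1.0 kcal/mol lies between the two.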